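In `COc1ccc([C@H:3]2[CH2:5][CH:2]=[N:6]2)cc1>>COc1ccc(/[CH:3]=[N:6]\[CH:2]=[CH2:5])cc1`, C5-C3 breaks. No bond forms between atoms that were unbonded on the left. C5-C2 rises to a double bond, N6-C3 rises to a double bond, and C2-N6 drops to a single bond. As drawn, the left side holds a four-membered ring of C3, C5, C2 and N6, with the methoxyphenyl group and one hydrogen on C3. The right side is an open chain in which the same four atoms run C3, N6, C2, C5, with C5 as a methylene end. On the left N6 is doubly bonded to C2; on the right it is doubly bonded to C3. As drawn, from left to right, this step is a four-electron ring opening of a 1-azetine.

How high is the saddle point of this step, and how far does that number differ from level to level? What energy separates the two sides at each level? The saddle point and the minima on both sides were optimised at B3LYP-D3(BJ)/def2-SVP, and every other level is a single point on those geometries. What follows is electronic energy at B3LYP-D3(BJ)/def2-SVP in the gas phase wherever nothing else is named, with each barrier counted from the reactant at its lowest located minimum. For this step, the calculation finds a 34.4 kcal/mol barrier in electronic energy above the reactant at its lowest located minimum at B3LYP-D3(BJ)/def2-SVP in the gas phase. A single point on the optimised geometries yields a 39.2 kcal/mol barrier in electronic energy above the reactant at its lowest located minimum at ωB97M-V/def2-TZVP//B3LYP-D3(BJ)/def2-SVP in the gas phase. The remaining single point gives a 41.0 kcal/mol barrier in electronic energy above the reactant at its lowest located minimum at ωB97X-D/def2-SVP//B3LYP-D3(BJ)/def2-SVP in the gas phase.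

Now the two sides of the step, the ring and the open chain. Between them, the computed value is a -10.3 kcal/mol reaction energy in electronic energy between the separate, relaxed molecules of the two sides at B3LYP-D3(BJ)/def2-SVP in the gas phase. The first of the single points gives a -4.2 kcal/mol reaction energy in electronic energy between the separate, relaxed molecules of the two sides at ωB97M-V/def2-TZVP//B3LYP-D3(BJ)/def2-SVP in the gas phase. The second of them yields a -3.5 kcal/mol reaction energy in electronic energy between the separate, relaxed molecules of the two sides at ωB97X-D/def2-SVP//B3LYP-D3(BJ)/def2-SVP in the gas phase.

The barriers can now be set against the one from the level of the geometries, taking the single points in the same order. In electronic energy in the gas phase, the change from B3LYP-D3(BJ)/def2-SVP to ωB97M-V/def2-TZVP//B3LYP-D3(BJ)/def2-SVP raises the barrier, counted from the reactant at its lowest located minimum, by 4.8 kcal/mol. For the remaining single point, in electronic energy in the gas phase, the change from B3LYP-D3(BJ)/def2-SVP to ωB97X-D/def2-SVP//B3LYP-D3(BJ)/def2-SVP raises the barrier, counted from the reactant at its lowest located minimum, by 6.6 kcal/mol.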